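`C[C:1]#[N+:7][CH-:6]/[C:4](C)=[C:8](/c1ccc(C#N)cc1)[CH3:5]`

Bonds to track here: H5-C1 has to be made and H5-C5 has to be broken, in `C[C:1]#[N+:7][CH-:6]/[C:4](C)=[C:8](/c1ccc(C#N)cc1)[CH3:5]>>C/[CH:1]=[N:7]/[CH:6]=[C:4](/C)[C:8](c1ccc(C#N)cc1)=[CH2:5]`. As drawn, from left to right, this step is a [1,6] shift of hydrogen from a methyl group, cis to the dipole on the far carbon of the vinyl group, to the nitrile carbon of a C-vinyl nitrile ylide, giving a 2-azatriene.

On the left, C1 is the nitrile carbon and carries a methyl group. Its neighbour N7 bears the formal plus charge. N7 is joined to C6, a carbon with one hydrogen and the formal minus charge. C6 is bonded to C4, which carries a methyl group of its own and is double-bonded to C8. C8 holds a phenyl ring, with a cyano group para to C8 on that ring, and also C5, a methyl carbon with three hydrogens, one of them H5. Counted along the heavy atoms, the chain from donor carbon to receiving carbon has six members: C5, C8, C4, C6, N7, C1.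

H5 passes from C5 to C1. On the right, C1 has the former H5, its methyl group and a double bond to nitrogen: the triple bond between the nitrile carbon and its nitrogen is drawn one bond down. Both formal charges are gone from the drawing. C5 is now a methylene end with two hydrogens, and C5-C8 rises to a double bond. C8-C4 drops to a single bond. C4-C6 rises to a double bond, and C6 keeps its one hydrogen as a vinyl carbon attached to nitrogen.

The level is B3LYP-D3(BJ)/def2-SVP throughout, and the kind of energy is electronic; every barrier is taken from the reactant at its lowest located minimum; nothing was optimised in a solvent model: the gas-phase geometries are kept, and the energy in such a model is computed on them as they are. This step's barrier is 11.6 kcal/mol in the gas phase and 12.1 kcal/mol in a conductor-like polarizable continuum model of toluene, and the shift is +0.5 kcal/mol. In the class as counted, 166 steps, this change of medium moves the barrier by +0.6 kcal/mol in the median; +0.4 kcal/mol to +0.8 kcal/mol covers eight of ten steps; this step, itself counted, lies within that span. Should a further step of the class come up, the class's rule gives that step's barrier in the conductor-like model of toluene as the one in the gas phase plus 0.6 kcal/mol; the margin that goes with the estimate is 0.2 kcal/mol (so far does the span reach from its median); such a margin leaves the continuum model's own error aside. For the step at hand, 11.6 kcal/mol plus 0.6 kcal/mol gives 12.2 kcal/mol; in the conductor-like model of toluene the calculation finds 12.1 kcal/mol; the two lie 0.1 kcal/mol apart, inside the margin; the barrier in the gas phase, left as it is, lies 0.5 kcal/mol from the value computed in the conductor-like model of toluene.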